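Start with the groups on and next to the reacting atoms in this reaction: `C/[N+:2]([CH2-:3])=[CH:5]\C#N.CN(C)[CH:7]=[CH2:8]>>CN(C)[C@H:7]1[CH2:3][N:2](C)[C@H:5](C#N)[CH2:8]1`. As drawn, from left to right, this step is a 1,3-dipolar cycloaddition of an azomethine ylide to an alkene. Which molecule is which? `[CH2-:3]/[N+:2](C)=[CH:5]/C#N` is the azomethine ylide. In it, N2 carries a methyl group and the formal positive charge, C3 is a methylene end with the formal negative charge, and C5, joined to N2 by a double bond, bears a cyano group and one hydrogen. `[CH2:8]=[CH:7]N(C)C` is the alkene: C7 bears a dimethylamino group and one hydrogen, and C8 is its methylene end. Which atoms have to meet? Two bonds form: C3-C7 joins the methylene end of the ylide to the carbon with the dimethylamino group, and C5-C8 joins the carbon with the cyano group to the methylene end of the alkene. C8-C7 and N2-C5 each drop to a single bond. What is new in the product? `CN(C)[C@@H:7]1[CH2:8][C@@H:5](C#N)[N:2](C)[CH2:3]1` has a five-membered ring holding one nitrogen. N2 is now a neutral ring nitrogen, C3 and C8 are ring methylene carbons, and C5 and C7 are now stereocentres. The two barriers are taken from the separated molecules; one level serves throughout, B3LYP-D3(BJ)/def2-SVP in the gas phase, for geometries and harmonic frequencies too; in this class two molecules meet at the saddle point. At absolute zero the vibrations still hold energy, the zero-point energy; its change up to the saddle point corrects the electronic barrier. This step's barrier: 4.9 kcal/mol in electronic energy, 6.3 kcal/mol with zero-point energy; the correction is +1.4 kcal/mol. 62 of this class's steps give a median correction of +1.6 kcal/mol; their middle four fifths span +1.2 kcal/mol to +1.8 kcal/mol; the step told here lies inside that range. On a further step of the class add 1.6 kcal/mol to the electronic barrier and keep a margin of 0.4 kcal/mol: that held in at least four of five counted steps. On this step the rule predicts 6.5 kcal/mol, the calculation finds 6.3 kcal/mol, 0.2 kcal/mol away, inside the margin.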